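`O=c1o[cH:6][c:3](C(F)(F)F)[cH:5][cH:1]1.[CH:9]#[CH:2]>>O=C1O[C@@H:6]2[C:3](C(F)(F)F)=[CH:5][C@H:1]1[CH:9]=[CH:2]2`

`O=c1o[cH:6][c:3](C(F)(F)F)[cH:5][cH:1]1.c1coc([C:9]#[CH:2])n1>>O=C1O[C@H:6]2[C:3](C(F)(F)F)=[CH:5][C@@H:1]1[C:9](c1ncco1)=[CH:2]2`

Taken from left to right as drawn, the one reaction is a Diels-Alder reaction of a 2-pyrone with an alkyne and so is the other.

The hydrogen member and the oxazol-2-yl member have the same pyrone on the left-hand side: a six-membered ring of the ring oxygen, the carbonyl carbon and the four carbons C1, C5, C3 and C6, with a trifluoromethyl group on C3. Beside it stands an alkyne with C9 and C2 as its two carbons and a hydrogen on C2. On the right-hand side of each reaction stands a single bicyclic molecule with C1 and C6 as its bridgeheads. Three bridges of two atoms each join them: C5 and C3, C9 and C2, and the carbonyl carbon with the ring oxygen. C1-C9 forms and C6-C2 forms, and these two bonds are new on the right-hand side. No bond between two atoms is lost outright. C9-C2 is a triple bond on the left-hand side and a double bond on the right-hand side. C1-C5 drops to a single bond, C3-C6 drops to a single bond, and C5-C3 rises to a double bond. The one group that is changed stands on C9: a hydrogen in the hydrogen member, an oxazole ring bound through its carbon between oxygen and nitrogen in the oxazol-2-yl member. It therefore sits directly on an atom whose bonds change, on the alkyne carbon on the left-hand side and on the right-hand side on the alkene carbon bonded to C1.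

Neither the kind of energy nor the level changes: each number is an electronic reaction energy at B3LYP-D3(BJ)/def2-SVP; the same structures, those optimised in the gas phase, are used in both media; lower means further towards the negative; at 1.0 kcal/mol or less apart, two reaction energies are too close to call; right-hand side less left-hand side, taken between the separate, relaxed molecules of the two sides: that is either member's reaction energy.

In the gas phase the hydrogen member shows a reaction energy of -39.7 kcal/mol, the oxazol-2-yl member one of -44.4 kcal/mol; the difference comes to 4.7 kcal/mol, and the lower value belongs to the oxazol-2-yl member.

In a conductor-like polarizable continuum model of toluene the reaction energy of the hydrogen member is -38.6 kcal/mol and that of the oxazol-2-yl member -43.3 kcal/mol; the oxazol-2-yl member's reaction energy is the lower of the two, by 4.7 kcal/mol.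

Subtracting the hydrogen member's reaction energy from the oxazol-2-yl member's gives the energy of a formal exchange: the oxazol-2-yl member's reaction forwards, the hydrogen member's backwards.

Putting the conductor-like model of toluene in place of the gas phase shifts the hydrogen member's reaction energy by +1.1 kcal/mol and the oxazol-2-yl member's by +1.1 kcal/mol; the difference is -4.7 kcal/mol both times: unchanged to the tenth.

For this class the count runs over 533 pairs, which draw on 315 reactions: the median sizes are 1.1 kcal/mol for the shift of a reaction energy and 0.3 kcal/mol for the change of a difference; in eight pairs out of ten the change stays at 0.5 kcal/mol or less; 414 pairs can be ranked in the gas phase, and in the conductor-like model of toluene the ranking is unchanged in 395, reversed in none and lost, as too close, in 19; this pair is part of that count.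

On a further pair from this class, the difference in the gas phase serves as the estimate in the conductor-like model of toluene, to within 0.5 kcal/mol eight times out of ten; the ranking is kept in 395 of 414 ranked pairs; for a single reaction energy the median shift is 1.1 kcal/mol, two times the difference's 0.3 kcal/mol or more; the 0.5 kcal/mol reflects how the differences scatter, not how accurate the continuum model is.

The rule holds exactly here: the difference is the same to the tenth at both settings; the oxazol-2-yl member stays the lower member, in the gas phase and in the conductor-like model of toluene.

How often such an estimate holds was counted on some computed cases of the class; for further cases it may hold less often.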